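In `C=[C:9]=[CH2:3].CC(O)[CH2:2][CH3:6]>>C=[CH:9][CH3:3].CC(O)[CH:2]=[CH2:6]`, the carbon next to C2 bears a hydroxy group, a methyl group and one hydrogen, and C9, the central carbon of the allene, carries an unlabelled methylene end beside C3. A class means here the same pattern of bonds that form, break or change their order, between the same elements; its members are steps of two public data sets, computed anew.

The two reactants are allene, a chain of three carbons joined by two adjacent double bonds, and a secondary alcohol with a chain of four carbons. In allene, C9 bears no hydrogen and is doubly bonded to C3 and to the unlabelled methylene carbon, while C3 is a terminal carbon with two hydrogens. In the alcohol, C2 is a methylene carbon bearing H2 and one further hydrogen, and C6 is the terminal methyl carbon bearing H6 and two further hydrogens. C2 and C6 are neighbours joined by a single bond, which places the two departing hydrogens on adjacent carbons. The hydroxy group stands on the carbon beside C2, and its bonds are the same on both sides of the reaction.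

The alcohol gives up two hydrogens and the allene takes them up in the same step. C6-H6 breaks and C3-H6 forms, which carries H6 from the methyl end of the alcohol to the terminal carbon of the allene. C2-H2 breaks and C9-H2 forms, which carries H2 to the central carbon. At the saddle point the reacting atoms form a ring of six atoms, running C3, H6, C6, C2, H2, C9 and back to C3. C2-C6 rises to a double bond and C3-C9 drops to a single bond. The products are propene, with the former H2 on C9 and the former H6 on C3, and an unsaturated alcohol, with its new double bond at the end of the chain.

Gas phase, electronic energies, barriers from the separated molecules; the geometries come from B3LYP-D3(BJ)/def2-SVP. +0.3 kcal/mol: by so much this step's barrier moves from M06-2X/def2-TZVP, 51.4 kcal/mol, to ωB97M-V/def2-TZVP, 51.7 kcal/mol. In its class, 71 steps computed alike, the same change comes to +0.4 kcal/mol in the median and to between -0.2 kcal/mol and +1.1 kcal/mol in eight of ten: this step lies inside that span. Between M06-2X/def2-TZVP and ωB97M-V/def2-TZVP the class's median move is small, +0.4 kcal/mol: on a next step of this class computed alike it is the allowance that counts: 0.7 kcal/mol around the barrier at M06-2X/def2-TZVP with the median added, as in eight of ten or more of these steps. For this step too the sum came within the allowance: 51.8 kcal/mol, 0.1 kcal/mol from its barrier at ωB97M-V/def2-TZVP; taken as it is, the barrier at M06-2X/def2-TZVP misses that at ωB97M-V/def2-TZVP by 0.3 kcal/mol; this step is itself among the 71 steps counted.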